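Notes for later, one saddle point read at several levels. Two bonds have to break in `COC(=O)C[C@@:9]1([Br:3])[N:2]=[N:4]1>>COC(=O)C[C:9][Br:3].[N:2]#[N:4]`: C9-N2 and C9-N4. No new bond is drawn as forming between any two atoms.

Reading the left side: C9, N2 and N4 make a three-membered ring, with a double bond between the two nitrogens. C9 also carries Br3 and a methylene carbon, and that methylene leads on to the methyl ester group. On the right side C9 keeps just those two substituents, Br3 and the methylene carbon, and N2 and N4 leave as a molecule of their own, so N2-N4 rises to a triple bond. The ester group stands unchanged on both sides. As drawn, from left to right, this step is a loss of dinitrogen from a diazirine to a carbene.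

The saddle point and the minima on both sides were optimised at B3LYP-D3(BJ)/def2-SVP. The other three levels, B3LYP-D3(BJ)/def2-TZVP, M06-2X/def2-TZVP and PBE0-D3(BJ)/def2-TZVP, are single points on those structures.

Open questions for this step. How high does the saddle point stand above the ring? Which way does each of the other levels shift that barrier, and by how much? And what energy separates the two ends of the path at each level? Note to self: shifts go down here ahead of the barriers themselves, so the differences stay in view.

The level is B3LYP-D3(BJ)/def2-SVP in the gas phase and the energies are given in electronic energy, unless something else is named; a barrier is counted from the reactant at its lowest located minimum.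

Start with the level that keeps the name of the functional and changes the basis set. With B3LYP-D3(BJ)/def2-SVP as the reference, B3LYP-D3(BJ)/def2-TZVP//B3LYP-D3(BJ)/def2-SVP gives a barrier, counted from the reactant at its lowest located minimum, that is 4.7 kcal/mol lower, in electronic energy in the gas phase. Now a different functional on that same basis set. With B3LYP-D3(BJ)/def2-SVP as the reference, M06-2X/def2-TZVP//B3LYP-D3(BJ)/def2-SVP gives a barrier, counted from the reactant at its lowest located minimum, that is 2.8 kcal/mol higher, in electronic energy in the gas phase. The third single point stays on that basis set too. With B3LYP-D3(BJ)/def2-SVP as the reference, PBE0-D3(BJ)/def2-TZVP//B3LYP-D3(BJ)/def2-SVP gives a barrier, counted from the reactant at its lowest located minimum, that is 1.7 kcal/mol higher, in electronic energy in the gas phase.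

And the barriers themselves, in that same order of levels? With the saddle point and the minima on both sides kept as optimised at B3LYP-D3(BJ)/def2-SVP, the barrier in electronic energy above the reactant at its lowest located minimum in the gas phase comes to 34.6 kcal/mol at B3LYP-D3(BJ)/def2-SVP, 29.9 kcal/mol at B3LYP-D3(BJ)/def2-TZVP, 37.4 kcal/mol at M06-2X/def2-TZVP and 36.3 kcal/mol at PBE0-D3(BJ)/def2-TZVP.

Now the other end of the path, the carbene and dinitrogen set against the ring. The step carries a 15.3 kcal/mol reaction energy at B3LYP-D3(BJ)/def2-SVP in the gas phase, in electronic energy, between the separate, relaxed molecules of the two sides. Next in the same order stands a 7.1 kcal/mol reaction energy at B3LYP-D3(BJ)/def2-TZVP//B3LYP-D3(BJ)/def2-SVP in the gas phase, in electronic energy, between the separate, relaxed molecules of the two sides. Then comes an 11.8 kcal/mol reaction energy at M06-2X/def2-TZVP//B3LYP-D3(BJ)/def2-SVP in the gas phase, in electronic energy, between the separate, relaxed molecules of the two sides. Last of the four is a 17.0 kcal/mol reaction energy at PBE0-D3(BJ)/def2-TZVP//B3LYP-D3(BJ)/def2-SVP in the gas phase, in electronic energy, between the separate, relaxed molecules of the two sides.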